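`C=C/[CH:6]=[CH:5]\[CH:4]=[CH:1]/[CH2:9]c1ncco1`

Let's put these two reactions side by side, and start with what they share. Both run along the same chain of carbons, C9, C1, C4, C5 and C6, and in both the hydrogen H9 moves from C9 to C6. You can read the bookkeeping straight off the drawings. H9-C9 breaks and H9-C6 forms. C9-C1 and C4-C5 each rise to a double bond, while C1-C4 and C5-C6 each drop to a single bond.

What differs, then? One group, and it sits on C9. In one member it is the oxazol-2-yl ring, giving `C=C/[CH:6]=[CH:5]\[CH:4]=[CH:1]/[CH2:9]c1ncco1`, and in the other it is the trifluoromethyl group, giving `C=C/[CH:6]=[CH:5]\[CH:4]=[CH:1]/[CH2:9]C(F)(F)F`. Where is that relative to the reacting atoms? Directly on one of them: C9 is the carbon that gives up H9 and ends up doubly bonded to C1.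

That leaves you with a few questions. What does the swap do to the barrier? What happens to the bond at the carbon that carries the group? What about the bond at the other end of the chain? And where does the step end?

Take the barrier now, with a word on the energies: barriers are counted from the reactant at its lowest located minimum; unless something else is named they are given in electronic energy, in the gas phase, at ωB97M-V/def2-TZVP//B3LYP-D3(BJ)/def2-SVP. In the calculation, going from the trifluoromethyl member to the oxazol-2-yl member lowers the barrier in electronic energy above the reactant at its lowest located minimum at ωB97M-V/def2-TZVP//B3LYP-D3(BJ)/def2-SVP in the gas phase by 3.9 kcal/mol, from 42.6 kcal/mol to 38.7 kcal/mol.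

Next, look at the transition states. To read them you need a convention: the bond orders are of Wiberg's kind, in the IAO basis, at B3LYP-D3(BJ)/def2-SVP. Start at C9, where the change was made: what has become of H9-C9? Computed side by side, the two members are about the same in the H9-C9 distance, the mean share of their change in bond order that the two forming and breaking bonds have made and the synchronicity, all at the transition state.

Now go to the other end of the shift, the carbon that receives the hydrogen. There the calculation has an H9-C6 distance of 1.48 Å at the transition state of the oxazol-2-yl member, and an H9-C6 distance of 1.45 Å at the transition state of the trifluoromethyl member.

How do the two bonds to H9 stand against each other within each member? H9-C6 at the transition state of the trifluoromethyl member, 1.45 Å, and H9-C9, 1.44 Å, are about the same, and at the transition state of the trifluoromethyl member, H9-C9 and H9-C6 are about equally far along. Turning to the other member, H9-C9 at the transition state of the oxazol-2-yl member, 1.42 Å, is shorter than H9-C6, 1.48 Å.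

And where does the saddle point lie along the path? The transition state is central in both members.

What about the end of the step? For the two products, the reaction energy in electronic energy between the separate, relaxed molecules of the two sides at ωB97M-V/def2-TZVP//B3LYP-D3(BJ)/def2-SVP in the gas phase for the trifluoromethyl member, 5.5 kcal/mol, is higher than that for the oxazol-2-yl member, -0.3 kcal/mol.

Finally, set the two barriers beside each other again: the barrier in electronic energy above the reactant at its lowest located minimum at B3LYP-D3(BJ)/def2-SVP in the gas phase for the oxazol-2-yl member, 35.3 kcal/mol, is lower than that for the trifluoromethyl member, 40.3 kcal/mol.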